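Let us read the board. We have two dienes, `C=C/C=C/C(C)=O` with an acetyl group and `C=C/C=C/SC` with a methylthio group, and each meets the same aldehyde, `CCCC=O`. With labels, the acetyl member is drawn as `CC(=O)/[CH:6]=[CH:8]/[CH:9]=[CH2:4].CCC[CH:3]=[O:7]>>CCC[C@@H:3]1[CH2:4][CH:9]=[CH:8][C@@H:6](C(C)=O)[O:7]1`, and the methylthio member as `CS/[CH:6]=[CH:8]/[CH:9]=[CH2:4].CCC[CH:3]=[O:7]>>CCC[C@H:3]1[CH2:4][CH:9]=[CH:8][C@H:6](SC)[O:7]1`. Each group sits directly on C6, the end of the diene that takes the aldehyde oxygen O7. We see C6-O7 form at this end and C4-C3 form at the other. Along the path C3-O7 drops to a single bond, C4-C9 drops to a single bond, C8-C6 drops to a single bond, and C9-C8 rises to a double bond. The one change we make stands on an atom that gains a bond.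

The forecaster reasoned that the sulfur lone pair would push density into the diene. It reasoned that C4 should then carry the nucleophilic character needed to attack the carbonyl carbon C3. The forecaster thought that the acetyl group would do the opposite and withdraw density from the diene. It argued that an electron-poor diene would meet an electron-poor carbonyl partner with neither in a strong donor role. The forecaster concluded that the methylthio member should have the lower barrier, and it expected a definite gap between the two members.

Here the level is ωB97M-V/def2-TZVP//B3LYP-D3(BJ)/def2-SVP in the gas phase, energies are told in electronic energy and a barrier is measured from the separated molecules, save where something else is named. The members are compared by their exo transition states, and the endo ones are left out. The blind forecast that the methylthio member would have the lower barrier holds: the barrier in electronic energy above the separated molecules at ωB97M-V/def2-TZVP//B3LYP-D3(BJ)/def2-SVP in the gas phase for the methylthio member, 23.5 kcal/mol, is lower than that for the acetyl member, 28.1 kcal/mol. As for the size of the separation, the blind forecast of 6.0 kcal/mol for the gap by which the methylthio member would lie below the other, both barriers taken in electronic energy above the separated molecules at ωB97M-V/def2-TZVP//B3LYP-D3(BJ)/def2-SVP in the gas phase, came out 1.4 kcal/mol too large, which counts as a hit. In the calculation, the barrier in electronic energy above the separated molecules at ωB97M-V/def2-TZVP//B3LYP-D3(BJ)/def2-SVP in the gas phase of the acetyl member lies 4.6 kcal/mol above that of the methylthio member.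

Now we look at each transition state, with the bonds taken one at a time. By bond order is meant the Wiberg bond order in the IAO basis, by charge the IAO charge, at B3LYP-D3(BJ)/def2-SVP. We begin at the atom that carries the group we changed, with C6-O7. C6-O7 at the transition state of the methylthio member, 2.18 Å, is longer than that bond at the transition state of the acetyl member, 2.09 Å. The charges on these two atoms come next. The charge on C6 at the transition state of the acetyl member, -0.05 e, is more positive than that at the transition state of the methylthio member, -0.14 e, and the charge on O7 at the transition state of the acetyl member, -0.47 e, is more positive than that at the transition state of the methylthio member, -0.51 e.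

We turn to the other new bond, C4-C3, between the end of the diene and the carbonyl carbon. C4-C3 at the transition state of the acetyl member, 1.98 Å, is longer than that bond at the transition state of the methylthio member, 1.94 Å. The two members are about the same in the charge on C4 and the charge on C3, all at the transition state. How do the two new bonds stand against each other within each member? At the transition state of the acetyl member, C4-C3 is further along than C6-O7, and C4-C3 is further along than C6-O7 at the transition state of the methylthio member. Along the path as a whole, the transition state of the acetyl member is central, and the transition state of the methylthio member is early.

Each path ends in its own ring, `CCC[C@@H]1CC=C[C@@H](C(C)=O)O1` and `CCC[C@H]1CC=C[C@H](SC)O1`. The reaction energy in electronic energy between the separate, relaxed molecules of the two sides at ωB97M-V/def2-TZVP//B3LYP-D3(BJ)/def2-SVP in the gas phase for the acetyl member, -24.3 kcal/mol, is higher than that for the methylthio member, -29.7 kcal/mol.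

Does the C6-O7 distance at the transition state go along with the barrier in this pair?

In this pair the lower barrier in electronic energy above the separated molecules at ωB97M-V/def2-TZVP//B3LYP-D3(BJ)/def2-SVP in the gas phase goes with the longer C6-O7 distance at the transition state.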